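What the forecaster could see in this case was limited: the drawn structures, the bonds that change, the level, the medium and the question asked. It could see no number of the calculation. The step as drawn is `C1CO[C@@H]2[C@H]3C[N:5](CCC[CH2:3][Br:4])[C@@H]([C@]3(O[C@@H]2[C@@H](O)[C@H]1O)CC(O)=O)C(=O)O>>C1C[C@H](O)[C@H](O)[C@@H]2[C@H](O1)[C@H]1C[N+:5]3([C@@H]([C@]1(O2)CC(=O)O)C(O)=O)CCC[CH2:3]3.[Br-:4]`. Read left to right, the step is a cyclisation in which an amine displaces bromide from its own chain. C3 is the terminal carbon of the four-carbon chain on N5, and it bears Br4. N5-C3 forms and C3-Br4 breaks. The reactant also carries two carboxylic acid groups and two hydroxyl groups. The neutral reactant gives a product with a formal positive charge on N5, next to a bromide anion. The ring closed in the product has five atoms.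

From these structures the forecaster reasoned that a neutral molecule would separate into a cation and an anion, and it expected the developing ions to weigh on the barrier. Closing a five-membered ring should help, although the tether would bend the nitrogen-carbon-bromine angle away from linear. The forecaster judged C3 an unhindered primary carbon and bromide a good leaving group, and it expected both to help. It judged N5 a less basic nitrogen beside a carboxylic acid group, and it expected this to raise the barrier. The hydroxyl and acid groups might reach the departing bromide and lower the barrier. The forecaster reasoned that the reactant might have some of those contacts too, so the gain should be only partial. The forecaster reasoned that in the gas phase bromide would have to be pulled far out before the charge separation paid off, so it expected a strongly stretched C3-Br4 bond. It expected N5-C3 to be fairly well formed at the transition state.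

Now the energies. OrbMol v2 (a neural network potential) produced both geometries and energies. Gas-phase electronic energy is meant, measured from the path's first minimum. This step carries a 4.0 kcal/mol reaction energy, between the minima at either end, the products lying together as an ion pair. The climb comes out as a barrier of 24.2 kcal/mol. The blind guess of 25.0 kcal/mol for the barrier proved 0.8 kcal/mol too high. A single initial conformer stands behind the barrier.

Next comes the bond that breaks. The computed geometries show a C3-Br4 separation of 1.96 Å at the start of the path and C3-Br4 at 2.53 Å in the transition structure. The guess of 2.55 Å for C3-Br4 turned out 0.02 Å too long.

Bond orders describe the same saddle point. GFN2-xTB supplied the Wiberg bond orders. The saddle point carries a C3-Br4 bond order of 0.54 in the transition state and an N5-C3 bond order of 0.31. For the new bond, the optimised structures give N5-C3 measuring 1.56 Å at the end of the path, against N5-C3 at 2.08 Å at the saddle. As for this distance, the guess of 2.08 Å for N5-C3 came out right to the printed digit. The potential mimics ωB97M-V in def2-TZVPD. The reaction energy is uphill only because nothing solvates the ions in the gas phase: in a polar solvent such a ring closure runs downhill, to the ammonium salt.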